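`CCOC(=O)C/[C:1]([CH2:5]C(=O)OCC)=[O+:9]/[O-:2]`

A: On C1 of the drawn reactant sit two methylene carbons and O9. One is C5, which bears an ester group and the hydrogen H5; the other carries a second ester group. O9 holds the formal plus charge and is bonded to O2, which holds the formal minus charge. The step as drawn is `CCOC(=O)C/[C:1]([CH2:5]C(=O)OCC)=[O+:9]/[O-:2]>>CCOC(=O)C/[C:1](=[CH:5]\C(=O)OCC)[O:9][OH:2]`.

B: What does it do?

A: The step drawn here, read from left to right, is a 1,4-shift of a hydrogen from the syn alkyl group of a carbonyl oxide to its end oxygen.

B: Which bonds change?

A: H5-O2 forms and H5-C5 breaks. C5-C1 rises to a double bond, and C1-O9 drops to a single bond.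

B: What would one expect from the structures?

A: The forecaster reasoned that H5 should come away readily from its place next to the ester carbonyl. It reasoned that the ester group should delocalise the negative charge building at C5. The forecaster expected a barrier below that of a plain alkyl carbonyl oxide. The forecaster expected the new double bond to be conjugated with that ester group; that should make the reaction energy more negative than for an unconjugated product.

B: How high is the climb, then?

A: The level is ωB97M-V/def2-TZVP//B3LYP-D3(BJ)/def2-SVP in the gas phase and the energies are given in electronic energy, unless something else is named; a barrier is counted from the reactant at its lowest located minimum. The calculation finds a 12.0 kcal/mol barrier in electronic energy above the reactant at its lowest located minimum at ωB97M-V/def2-TZVP//B3LYP-D3(BJ)/def2-SVP in the gas phase. The blind forecast of 15.0 kcal/mol for the barrier in electronic energy above the reactant at its lowest located minimum at ωB97M-V/def2-TZVP//B3LYP-D3(BJ)/def2-SVP in the gas phase came out 3.0 kcal/mol too high.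

B: What happens beyond bare electronic energy?

A: Zero-point energy comes first, with a 9.5 kcal/mol barrier in electronic energy with zero-point energy above the reactant at its lowest located minimum at ωB97M-V/def2-TZVP//B3LYP-D3(BJ)/def2-SVP in the gas phase. Enthalpy comes next, with a 9.2 kcal/mol barrier in enthalpy above the reactant at its lowest located minimum at ωB97M-V/def2-TZVP//B3LYP-D3(BJ)/def2-SVP in the gas phase. The step to free energy gives a 9.9 kcal/mol barrier in free energy (harmonic, 1 atm) above the reactant at its lowest located minimum at ωB97M-V/def2-TZVP//B3LYP-D3(BJ)/def2-SVP in the gas phase.

B: And the soft vibrations?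

A: The treatment of low modes after Grimme gives each vibration an entropy between that of a harmonic oscillator and that of a free rotor, closer to the rotor the softer the vibration, while zero-point energy and enthalpy stay harmonic. That treatment brings a 9.8 kcal/mol barrier in free energy (low modes after Grimme, 1 atm) above the reactant at its lowest located minimum at ωB97M-V/def2-TZVP//B3LYP-D3(BJ)/def2-SVP in the gas phase.

B: And the standard state?

A: The harmonic treatment then gives a 9.9 kcal/mol barrier in free energy (harmonic, 1 M) above the reactant at its lowest located minimum at ωB97M-V/def2-TZVP//B3LYP-D3(BJ)/def2-SVP in the gas phase. The low-mode treatment gives a 9.8 kcal/mol barrier in free energy (low modes after Grimme, 1 M) above the reactant at its lowest located minimum at ωB97M-V/def2-TZVP//B3LYP-D3(BJ)/def2-SVP in the gas phase.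

B: What do other levels give on the same geometries?

A: On the geometries optimised at B3LYP-D3(BJ)/def2-SVP, the saddle point's and those of the minima on both sides, the barrier in electronic energy above the reactant at its lowest located minimum in the gas phase comes to 11.8 kcal/mol at B3LYP-D3(BJ)/def2-SVP, 14.0 kcal/mol at B3LYP-D3(BJ)/6-31G(d), 12.8 kcal/mol at M06-2X/def2-TZVP, 10.2 kcal/mol at PBE0-D3(BJ)/def2-SVP and 12.0 kcal/mol at ωB97M-V/def2-TZVP.

B: And each against the level of the geometries themselves?

A: Going from B3LYP-D3(BJ)/def2-SVP to B3LYP-D3(BJ)/6-31G(d)//B3LYP-D3(BJ)/def2-SVP, in electronic energy in the gas phase, raises the barrier, counted from the reactant at its lowest located minimum, by 2.2 kcal/mol. Going from B3LYP-D3(BJ)/def2-SVP to M06-2X/def2-TZVP//B3LYP-D3(BJ)/def2-SVP, in electronic energy in the gas phase, moves the barrier, counted from the reactant at its lowest located minimum, by 1.0 kcal/mol, which counts as about the same. Going from B3LYP-D3(BJ)/def2-SVP to PBE0-D3(BJ)/def2-SVP//B3LYP-D3(BJ)/def2-SVP, in electronic energy in the gas phase, lowers the barrier, counted from the reactant at its lowest located minimum, by 1.6 kcal/mol.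

B: Where does the step lead?

A: The path ends with a reaction energy of -23.4 kcal/mol in electronic energy between the minima at the two ends of the path at ωB97M-V/def2-TZVP//B3LYP-D3(BJ)/def2-SVP in the gas phase. The geometry's level gives a reaction energy of -22.4 kcal/mol in electronic energy between the minima at the two ends of the path at B3LYP-D3(BJ)/def2-SVP in the gas phase. The step also has a reaction energy of -23.2 kcal/mol in electronic energy between the separate, relaxed molecules of the two sides at ωB97M-V/def2-TZVP//B3LYP-D3(BJ)/def2-SVP in the gas phase. The blind forecast of -21.0 kcal/mol for the reaction energy in electronic energy between the separate, relaxed molecules of the two sides at ωB97M-V/def2-TZVP//B3LYP-D3(BJ)/def2-SVP in the gas phase came out 2.2 kcal/mol too high.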